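`C[C:3][Cl:2].C[SiH:9](C)c1cccc(Cl)c1`

How much does the barrier care about the group on Si9? Let us put one member on the board, the 3-chlorophenyl one: `C[C:3][Cl:2].C[SiH:9](C)c1cccc(Cl)c1>>C[C@@H:3]([Cl:2])[Si:9](C)(C)c1cccc(Cl)c1`. On the left stands `C[C:3][Cl:2]`, where C3 has two bonds, one to a methyl group and one to Cl2. Beside it stands `C[SiH:9](C)c1cccc(Cl)c1`, where Si9 carries H9, two methyl groups and the aromatic ring. On the right C3 holds four groups: its methyl group, Cl2, the former H9 and Si9. Two bonds form, C3-Si9 and C3-H9, and one bond breaks, Si9-H9, all in the same step as drawn.

Now we change one thing. The partner `C[C]Cl` stays the same in all four members, and the two methyl groups on Si9 stay as well. The third group on silicon varies. In the 3-chlorophenyl member, the chlorine stands meta to the ring carbon that holds Si9. In `C[SiH:9](C)c1cccc(C(F)(F)F)c1` a trifluoromethyl group takes that meta place. In `Cc1ccc([SiH:9](C)C)cc1` a methyl group stands para to that ring carbon. These three members form one group on the board, each with a ring carbon on Si9. The fourth, `COC[SiH:9](C)C`, stands apart: Si9 holds a methylene carbon, and an oxygen sits two bonds from Si9. So we have three rings, with the change out on the ring, and one open chain, with a different kind of group on the silicon.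

What happens to the barrier across these four? We need our conventions on the board for that: the level is ωB97M-V/def2-TZVP//B3LYP-D3(BJ)/def2-SVP in the gas phase and the energies are given in electronic energy, unless something else is named; a barrier is counted from the separated molecules. Let us take two of the ring members side by side. Here the barrier in electronic energy above the separated molecules at ωB97M-V/def2-TZVP//B3LYP-D3(BJ)/def2-SVP in the gas phase for the 3-chlorophenyl member, -4.4 kcal/mol, and that for the 4-methylphenyl member, -4.3 kcal/mol, are about the same. Next we place the open chain beside the remaining ring: the barrier in electronic energy above the separated molecules at ωB97M-V/def2-TZVP//B3LYP-D3(BJ)/def2-SVP in the gas phase for the methoxymethyl member, -3.3 kcal/mol, is higher than that for the 3-(trifluoromethyl)phenyl member, -4.5 kcal/mol. Over all four, the calculation leaves a range of 1.2 kcal/mol between the lowest and the highest value of the barrier in electronic energy above the separated molecules at ωB97M-V/def2-TZVP//B3LYP-D3(BJ)/def2-SVP in the gas phase in the series. The energies from the geometry optimisations themselves come with a range of 0.4 kcal/mol between the lowest and the highest value of the barrier in electronic energy above the separated molecules at B3LYP-D3(BJ)/def2-SVP in the gas phase in the series.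

What else changes from member to member? We take one quantity at a time, and the reaction energy comes up on the board now. Does it separate the open chain from the rings?

In rising order of the reaction energy in electronic energy between the separate, relaxed molecules of the two sides at ωB97M-V/def2-TZVP//B3LYP-D3(BJ)/def2-SVP in the gas phase: the 4-methylphenyl member, -92.3 kcal/mol, and the 3-(trifluoromethyl)phenyl member, -92.0 kcal/mol, and the 3-chlorophenyl member, -91.9 kcal/mol, and the methoxymethyl member, -91.6 kcal/mol, about the same.

Let us move from the end of the path to the saddle point, and to the atom that carries the varied group. A word on bookkeeping comes in here: bond orders are Wiberg bond orders in the IAO basis and charges are IAO charges, at B3LYP-D3(BJ)/def2-SVP. What charge does Si9 carry at that point?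

In rising order of the charge on Si9 at the transition state: the 3-(trifluoromethyl)phenyl member, 0.97 e, and the 3-chlorophenyl member, 0.97 e, and the 4-methylphenyl member, 0.97 e, about the same; the methoxymethyl member, 1.01 e.

And the hydrogen that travels from silicon to carbon? We write down -0.14 e on H9 at the transition state of the 3-chlorophenyl member, -0.14 e on H9 at the transition state of the 4-methylphenyl member and -0.14 e on H9 at the transition state of the 3-(trifluoromethyl)phenyl member. The open chain has -0.12 e on H9 at the transition state of the methoxymethyl member.

Where on the path does the saddle point stand? In the calculation, the transition state is early in all four members. How far has the new silicon-carbon bond come in each case? Among the rings, C3-Si9 stands at 14% of its change in bond order at the transition state of the 3-chlorophenyl member, and C3-Si9 stands at 13% of its change in bond order at the transition state of the 4-methylphenyl member. We add the trifluoromethyl ring and the open chain: C3-Si9 stands at 15% of its change in bond order at the transition state of the 3-(trifluoromethyl)phenyl member, and C3-Si9 stands at 19% of its change in bond order at the transition state of the methoxymethyl member.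

How do the two bonds at H9 compare with each other, the one going and the one coming? For the open chain, Si9-H9 and C3-H9 are about equally far along at the transition state of the methoxymethyl member. Among the rings, Si9-H9 and C3-H9 are about equally far along at the transition state of the 3-(trifluoromethyl)phenyl member. Let us also set the two bonds at Si9 beside each other in one ring member: C3-Si9 and Si9-H9 are about equally far along at the transition state of the 4-methylphenyl member.

One geometric quantity remains for the board, the stretch of the bond that breaks. The optimised structures have an Si9-H9 distance of 1.51 Å at the transition state of the 3-chlorophenyl member, an Si9-H9 distance of 1.51 Å at the transition state of the 4-methylphenyl member and an Si9-H9 distance of 1.51 Å at the transition state of the 3-(trifluoromethyl)phenyl member. For the open chain we write an Si9-H9 distance of 1.51 Å at the transition state of the methoxymethyl member.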